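`CC(C)/[CH:1]=[S+:5]/[O-:9].CN(C)C(=O)[CH:2]=[CH2:7]>>CC(C)[C@@H:1]1[S:5][O:9][CH2:7][C@H:2]1C(=O)N(C)C`

`CC(C)/[CH:1]=[S+:5]/[O-:9].Brc1ccc([CH:2]=[CH2:7])cc1>>CC(C)[C@@H:1]1[S:5][O:9][CH2:7][C@H:2]1c1ccc(Br)cc1`

The pair shown is made of two reactions of a single class: from left to right as drawn, a 1,3-dipolar cycloaddition of a sulfine (a thiocarbonyl oxide) to an alkene each time.

One group is the whole change between the two structures: a dimethylcarbamoyl group on C2 in the dimethylcarbamoyl member, a 4-bromophenyl group on C2 in the 4-bromophenyl member. On the left-hand side of each reaction stand two separate molecules. One is the same sulfine in both members: C1 carries an isopropyl group and a hydrogen and is double-bonded to S5, and S5, drawn with a positive charge, carries O9, drawn with a negative charge. The other is a terminal alkene with the double bond C2-C7, C7 being its methylene end and C2 bearing the group. On the right-hand side of each stands one molecule with a ring of five atoms, running C1, S5, O9, C7, C2 and back to C1. Two bonds form, C1-C2 and O9-C7. C1-S5 drops to a single bond, and so does C2-C7. The formal charges on S5 and O9 are gone from the drawing, and C1 and C2 are now stereocentres.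

The changed group sits directly on C2, an atom whose bonds change: on the left-hand side on an alkene carbon, on the right-hand side on a ring carbon bonded to C1 and C7. In the dimethylcarbamoyl member, the group's carbonyl carbon is the atom attached to C2. In the 4-bromophenyl member, a benzene ring carbon is attached there, and the bromine stands at the para position of that ring.

A reaction energy is, for both members, the difference between the separate, relaxed molecules of the two sides, left-hand side subtracted from right-hand side; the structures of reactants and products were optimised once, at B3LYP-D3(BJ)/def2-SVP, and both levels use them; what is compared throughout is the electronic reaction energy in the gas phase; lower means further towards the negative; at 1.0 kcal/mol or less apart, two reaction energies are too close to call.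

Taken at B3LYP/def2-SVP, the reaction energy is -35.5 kcal/mol in the dimethylcarbamoyl member's case and -31.9 kcal/mol in the 4-bromophenyl member's; the two differ by 3.6 kcal/mol, with the dimethylcarbamoyl member the lower.

At B3LYP-D3(BJ)/def2-SVP, -45.3 kcal/mol is computed as the reaction energy of the dimethylcarbamoyl member, -42.2 kcal/mol as that of the 4-bromophenyl member: a difference of 3.1 kcal/mol, and the dimethylcarbamoyl member lies lower.

Subtracting the dimethylcarbamoyl member's reaction energy from the 4-bromophenyl member's gives the energy of a formal exchange: the 4-bromophenyl member's reaction forwards, the dimethylcarbamoyl member's backwards.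

The step from B3LYP/def2-SVP to B3LYP-D3(BJ)/def2-SVP changes the reaction energy of the dimethylcarbamoyl member by -9.8 kcal/mol and that of the 4-bromophenyl member by -10.3 kcal/mol: the difference goes from +3.6 kcal/mol to +3.1 kcal/mol, a change of 0.5 kcal/mol.

From 376 reactions of this class 480 pairs were formed and counted: by size, reaction energies shift by 9.4 kcal/mol in the median and differences change by 0.5 kcal/mol; eight in ten differences change by no more than 1.2 kcal/mol; ranking is possible at B3LYP/def2-SVP for 372 pairs: at B3LYP-D3(BJ)/def2-SVP the ranking comes out the same in 347, opposite in none, too close to call in 25; that count includes this pair.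

Given a further pair from this class, carry the difference at B3LYP/def2-SVP over unchanged; eight times out of ten the difference at B3LYP-D3(BJ)/def2-SVP lies within 1.2 kcal/mol of that; the ranking is kept in 347 of 372 ranked pairs; one reaction energy alone shifts by 9.4 kcal/mol in the median, at least double the 0.5 kcal/mol of a difference; the 1.2 kcal/mol reflects how the differences scatter, not how accurate either level is.

Held against that rule, this pair's difference changes by 0.5 kcal/mol, within the rule's 1.2 kcal/mol; the dimethylcarbamoyl member stays the lower member, at B3LYP/def2-SVP and at B3LYP-D3(BJ)/def2-SVP.

How often such an estimate holds was counted on some computed cases of the class; for further cases it may hold less often.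

Oxidised sulfur needs a larger basis than def2-SVP. The reaction energies are better taken from ωB97M-V/def2-TZVP, which on the same geometries gives -36.6 kcal/mol for the dimethylcarbamoyl member and -33.7 kcal/mol for the 4-bromophenyl member.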